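`C/[C:9](=[CH:7]/[C:3](c1ccc(Br)cc1)=[O:6])[O:8][CH:4]=O`

The bond to make is O6-C4. The bond to break is O8-C4. The reaction as drawn is `C/[C:9](=[CH:7]/[C:3](c1ccc(Br)cc1)=[O:6])[O:8][CH:4]=O>>C[C:9](/[CH:7]=[C:3](/c1ccc(Br)cc1)[O:6][CH:4]=O)=[O:8]`. As drawn, from left to right, this step is a 1,5-shift of an acyl group between the two oxygens of an enol ester of a 1,3-dicarbonyl compound. On the left, O8 is the ester oxygen on C9, and it carries the formyl carbon C4. C4 has one hydrogen and a double bond to an oxygen that has no label. C9 also bears a methyl group and stands in a double bond to C7. C7 carries one hydrogen and joins C9 to C3. C3 is a ketone carbon, double-bonded to O6, and it bears a para-bromophenyl group.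

On the right, the same atoms are in place with the formyl group moved across. O6 now carries C4 and is the ester oxygen on C3, the carbon that keeps the para-bromophenyl group. O8 is now a ketone oxygen on C9, which keeps the methyl group. So the right-hand structure is a methyl ketone, with the enol ester at the aryl end of the chain.

Bond by bond: O6-C4 forms and O8-C4 breaks. That is the one bond made and the one bond broken, and C4 is the atom that travels between the two oxygens. The other four bonds change order. C3-C7 rises to a double bond. C9-O8 rises to a double bond. O6-C3 drops to a single bond. C7-C9 drops to a single bond. Reading along the chain of reacting atoms O8, C9, C7, C3, O6, the two double bonds swap places. The two ends of that chain carry different groups: the methyl group on C9, the para-bromophenyl group on C3. Each group stays where it is: the hydrogen and the unlabelled oxygen on C4, the hydrogen on C7, the methyl on C9, the aryl on C3. The bromine sits on the phenyl ring, para to the bond to C3.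

How far a bond has come means the share that it has made of its change in Wiberg bond order between the path's two ends; energies are electronic, at B3LYP-D3(BJ)/def2-SVP, in the gas phase, counted from the minimum at the reactant end of the path. This step's barrier is 10.4 kcal/mol and its reaction energy +0.5 kcal/mol. The saddle point has O6-C4 at 1.67 Å (bond order 0.54) and O8-C4 at 1.68 Å (bond order 0.53). There the two forming and breaking bonds have come 51% of their way on the mean; in its class, 73 steps computed alike, the median is 50% and eight of ten lie between 49% and 51%: this step lies at the upper edge of that span, within a point of its end. Up to a reaction energy of +0.3 kcal/mol, their median, these steps make up the half with the lower reaction energies, with saddle points at a median of 50%; the other half at 51%: within a point of each other: in this class the two halves do not part; this step is of the half with the higher reaction energies. The 87 classes computed alike, cut in three by their median reaction energies: in the most downhill third (-107.9 kcal/mol to -31.5 kcal/mol) the classes' saddle points lie at a median of 27%, in the middle third at 39%, in the third at the uphill end (-9.5 kcal/mol to +39.7 kcal/mol) at 51%; this step's class, at +0.3 kcal/mol, is of the last third; for related steps textbooks know this direction, the more downhill the earlier the saddle point, as the Hammond postulate. In this step's class the bonds have come within one point of the class's median in eight of ten or more of the steps: so much to allow for on a next step of the class.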